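Before any energy is trusted, what does the drawing itself settle? The reaction as drawn is `FC(F)(F)[C:8]#[CH:6].C[B:2](Br)[Br:7]>>C[B:2](Br)/[CH:6]=[C:8](/C(F)(F)F)[Br:7]`. On the left, C8 carries the trifluoromethyl group, C6 carries a hydrogen, and the two carbons are joined by a triple bond. B2 carries a methyl group and two bromines, and Br7 is one of those two. On the right, B2 is bonded to C6, Br7 is bonded to C8, and B2 still carries its methyl group and the other bromine. C6-C8 is drawn as a double bond there. So C6-B2 and C8-Br7 form, and B2-Br7 breaks. As drawn, from left to right, this step is a haloboration of an alkyne, boron and the halogen adding to one side over four centres.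

That says nothing yet about what the step costs, and a drawing cannot say it. The geometries have to come from somewhere: the saddle point and the minima on both sides were optimised at B3LYP-D3(BJ)/def2-SVP, and every other level here is a single point on those geometries. The setting, unless another is named: electronic energy, B3LYP-D3(BJ)/def2-SVP, the gas phase, with a barrier measured from the separated molecules. Three things stay open. How far does the barrier depend on the level named beside it? Which way does each change of level push it? And what lies between the two sides of the step at each level?

The changes have to be asked for one at a time. What does a move to B3LYP/6-31G(d) do? In electronic energy in the gas phase, the change from B3LYP-D3(BJ)/def2-SVP to B3LYP/6-31G(d)//B3LYP-D3(BJ)/def2-SVP raises the barrier, counted from the separated molecules, by 5.1 kcal/mol. And a move to B3LYP-D3(BJ)/6-31G(d), with that same basis set? In electronic energy in the gas phase, the change from B3LYP-D3(BJ)/def2-SVP to B3LYP-D3(BJ)/6-31G(d)//B3LYP-D3(BJ)/def2-SVP lowers the barrier, counted from the separated molecules, by 2.3 kcal/mol. Now a new functional and a new basis set at once: what of M06-2X/def2-TZVP? In electronic energy in the gas phase, the change from B3LYP-D3(BJ)/def2-SVP to M06-2X/def2-TZVP//B3LYP-D3(BJ)/def2-SVP raises the barrier, counted from the separated molecules, by 4.1 kcal/mol. The same question goes to PBE0-D3(BJ)/def2-TZVP. In electronic energy in the gas phase, the change from B3LYP-D3(BJ)/def2-SVP to PBE0-D3(BJ)/def2-TZVP//B3LYP-D3(BJ)/def2-SVP moves the barrier, counted from the separated molecules, by 0.9 kcal/mol: the two values count as about the same.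

A shift alone leaves the height unstated, and the height has to be given level by level. At the start the calculation gives a barrier that comes to 16.2 kcal/mol in electronic energy above the separated molecules at B3LYP-D3(BJ)/def2-SVP in the gas phase. Beside it stands a barrier that comes to 21.3 kcal/mol in electronic energy above the separated molecules at B3LYP/6-31G(d)//B3LYP-D3(BJ)/def2-SVP in the gas phase. The third entry is a barrier that comes to 13.9 kcal/mol in electronic energy above the separated molecules at B3LYP-D3(BJ)/6-31G(d)//B3LYP-D3(BJ)/def2-SVP in the gas phase. The fourth entry is a barrier that comes to 20.3 kcal/mol in electronic energy above the separated molecules at M06-2X/def2-TZVP//B3LYP-D3(BJ)/def2-SVP in the gas phase. The last entry is a barrier that comes to 15.3 kcal/mol in electronic energy above the separated molecules at PBE0-D3(BJ)/def2-TZVP//B3LYP-D3(BJ)/def2-SVP in the gas phase.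

That leaves the two ends of the step, with `CB(Br)/C=C(\Br)C(F)(F)F` set against the molecules it is made from. The first entry here is a -27.1 kcal/mol reaction energy in electronic energy between the separate, relaxed molecules of the two sides at B3LYP-D3(BJ)/def2-SVP in the gas phase. Next stands a -22.3 kcal/mol reaction energy in electronic energy between the separate, relaxed molecules of the two sides at B3LYP/6-31G(d)//B3LYP-D3(BJ)/def2-SVP in the gas phase. The third entry is a -28.2 kcal/mol reaction energy in electronic energy between the separate, relaxed molecules of the two sides at B3LYP-D3(BJ)/6-31G(d)//B3LYP-D3(BJ)/def2-SVP in the gas phase. The fourth entry is a -22.6 kcal/mol reaction energy in electronic energy between the separate, relaxed molecules of the two sides at M06-2X/def2-TZVP//B3LYP-D3(BJ)/def2-SVP in the gas phase. The last entry is a -27.2 kcal/mol reaction energy in electronic energy between the separate, relaxed molecules of the two sides at PBE0-D3(BJ)/def2-TZVP//B3LYP-D3(BJ)/def2-SVP in the gas phase.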